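`C[C:9](=[O:6])[C@@H:1](c1ccncc1)[SiH3:5]`

A: Start at the two carbons in the middle of the molecule. C1 carries the silyl group with Si5, one hydrogen and a pyridine ring, joined through the ring carbon opposite the nitrogen. C9, its neighbour, carries a methyl group and the carbonyl oxygen O6. Here is the step as drawn: `C[C:9](=[O:6])[C@@H:1](c1ccncc1)[SiH3:5]>>C/[C:9]([O:6][SiH3:5])=[CH:1]\c1ccncc1`

B: What do you call that change?

A: As drawn, from left to right, this step is a 1,3-shift of a silyl group from carbon to oxygen.

B: Go through the bonds at the two ends of the arrow.

A: Si5-C1 breaks and Si5-O6 forms. C1-C9 rises to a double bond, and C9-O6 drops to a single bond. The hydrogen and the pyridine ring stay on C1, and the methyl group stays on C9.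

B: Two questions, then. How high is the saddle point between those two ends? And if one saddle point can be quoted as several barriers, how far apart do they lie for this silyl group?

A: We need a convention for that. Energies are given in electronic energy at ωB97M-V/def2-TZVP//B3LYP-D3(BJ)/def2-SVP in the gas phase, unless something else is named, and a barrier is counted from the reactant at its lowest located minimum. On that footing the calculation finds a barrier in electronic energy above the reactant at its lowest located minimum at ωB97M-V/def2-TZVP//B3LYP-D3(BJ)/def2-SVP in the gas phase that comes to 23.7 kcal/mol.

B: That is the bare electronic figure. What do the vibrations at zero point do to it?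

A: The step carries a barrier in electronic energy with zero-point energy above the reactant at its lowest located minimum at ωB97M-V/def2-TZVP//B3LYP-D3(BJ)/def2-SVP in the gas phase that comes to 23.3 kcal/mol.

B: And one rung further, with enthalpy?

A: Here the step shows a barrier in enthalpy above the reactant at its lowest located minimum at ωB97M-V/def2-TZVP//B3LYP-D3(BJ)/def2-SVP in the gas phase that comes to 22.7 kcal/mol.

B: Now free energy, in its plainest form.

A: For this silyl shift the calculation reports a barrier in free energy (harmonic, 1 atm) above the reactant at its lowest located minimum at ωB97M-V/def2-TZVP//B3LYP-D3(BJ)/def2-SVP in the gas phase that comes to 24.4 kcal/mol.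

B: What happens once the low modes get their own treatment?

A: That treatment leaves the step with a barrier in free energy (low modes after Grimme, 1 atm) above the reactant at its lowest located minimum at ωB97M-V/def2-TZVP//B3LYP-D3(BJ)/def2-SVP in the gas phase that comes to 23.9 kcal/mol.

B: One item remains, the reference state. What does it stand for?

A: The standard state of a free energy for a dissolved species is the fixed reference concentration at which that free energy is quoted. With that reference the step comes out at a barrier in free energy (low modes after Grimme, 1 M) above the reactant at its lowest located minimum at ωB97M-V/def2-TZVP//B3LYP-D3(BJ)/def2-SVP in the gas phase that comes to 23.9 kcal/mol.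

B: Where does the step lead, once over the saddle point?

A: The step has a -9.7 kcal/mol reaction energy in electronic energy between the minima at the two ends of the path at ωB97M-V/def2-TZVP//B3LYP-D3(BJ)/def2-SVP in the gas phase. The step shows a -8.5 kcal/mol reaction energy in electronic energy between the minima at the two ends of the path at B3LYP-D3(BJ)/def2-SVP in the gas phase.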